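Start with what stands on the reacting atoms in `C1CC1[N+:1](=[CH2:3])[O-:8].CCOC[C:6]#[CH:4]>>CCOC[C:6]1=[CH:4][O:8][N:1](C2CC2)[CH2:3]1`. C3 carries two hydrogens and no other group. N1 bears the cyclopropyl ring, and O8 is the oxygen with the formal negative charge. On the alkyne, C4 is the terminal carbon with its one hydrogen, and C6 carries the ethoxymethyl chain. The step drawn here, read from left to right, is a 1,3-dipolar cycloaddition of a nitrone to an alkyne. What has to change? C3-C6 and O8-C4 are the new bonds. C3-N1 drops to a single bond, and C4-C6 drops from a triple to a double bond. The product ring holds C3, C6, C4, O8 and N1.

What could be said before any calculation? The forecaster reasoned that the unsubstituted C3 would be easy to approach. It reasoned that the ether group would do little to activate the triple bond. The forecaster argued that the cost would lie in the dipole's lost delocalization and in the bending of the alkyne. The forecaster reasoned that a triple bond and the nitrone double bond would become two sigma bonds and a ring double bond. It expected little cost from the new ring. It assumed that the weak nitrogen-oxygen bond would remain. One would then expect the step to run downhill.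

Before any number, what sort of number is meant? Unless something else is named, barriers are counted from the separated molecules and given in electronic energy, in the gas phase, at ωB97M-V/def2-TZVP//B3LYP-D3(BJ)/def2-SVP. The calculation gives a barrier of 14.6 kcal/mol above the separated molecules, in electronic energy at ωB97M-V/def2-TZVP//B3LYP-D3(BJ)/def2-SVP in the gas phase. As for the height of the saddle point, the blind forecast of 14.0 kcal/mol for the barrier in electronic energy above the separated molecules at ωB97M-V/def2-TZVP//B3LYP-D3(BJ)/def2-SVP in the gas phase came out 0.6 kcal/mol too low, which counts as a hit.

What if the count starts elsewhere? The two molecules can first settle into a complex, and that minimum is a starting point of its own. That start gives a barrier of 19.1 kcal/mol above the complex of the two partners, in electronic energy at ωB97M-V/def2-TZVP//B3LYP-D3(BJ)/def2-SVP in the gas phase. How far apart do the two zeros lie with the method that made the structures? Counted from the complex of the two partners the barrier in electronic energy at B3LYP-D3(BJ)/def2-SVP in the gas phase is 6.4 kcal/mol higher than counted from the separated molecules. The depth of the complex is no sharp number here: in a double-zeta basis close partners borrow each other's basis functions, and that lowers both the complex and the transition state by a few kcal/mol against the separated molecules.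

What happens to the barrier when only the method changes? Keeping the structures of the saddle point and of the minima on both sides as B3LYP-D3(BJ)/def2-SVP gave them, the barrier in electronic energy above the separated molecules in the gas phase is 9.6 kcal/mol at B3LYP-D3(BJ)/def2-SVP, 8.1 kcal/mol at PBE0-D3(BJ)/def2-SVP, 14.7 kcal/mol at ωB97X-D/6-311+G(d,p) and 14.6 kcal/mol at ωB97M-V/def2-TZVP. As a shift, with B3LYP-D3(BJ)/def2-SVP as the reference, PBE0-D3(BJ)/def2-SVP//B3LYP-D3(BJ)/def2-SVP gives a barrier, counted from the separated molecules, that is 1.5 kcal/mol lower, in electronic energy in the gas phase. With B3LYP-D3(BJ)/def2-SVP as the reference, ωB97X-D/6-311+G(d,p)//B3LYP-D3(BJ)/def2-SVP gives a barrier, counted from the separated molecules, that is 5.1 kcal/mol higher, in electronic energy in the gas phase.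

Where does the step lead? The path shows a reaction energy of -41.4 kcal/mol between the minima at the two ends of the path, in electronic energy at ωB97M-V/def2-TZVP//B3LYP-D3(BJ)/def2-SVP in the gas phase. The calculation also holds a reaction energy of -39.7 kcal/mol between the minima at the two ends of the path, in electronic energy at B3LYP-D3(BJ)/def2-SVP in the gas phase. The separated molecules give a reaction energy of -51.0 kcal/mol between the separate, relaxed molecules of the two sides, in electronic energy at ωB97M-V/def2-TZVP//B3LYP-D3(BJ)/def2-SVP in the gas phase. The blind forecast of -48.0 kcal/mol for the reaction energy in electronic energy between the separate, relaxed molecules of the two sides at ωB97M-V/def2-TZVP//B3LYP-D3(BJ)/def2-SVP in the gas phase came out 3.0 kcal/mol too high.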